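What do this azide and this alkene become, and which atoms join?

Start with the groups at the reacting atoms, as drawn: `N#CC[N:9]=[N+:1]=[N-:7].CC(C)C[CH:8]=[CH2:4]>>CC(C)C[C@@H:8]1[N:7]=[N:1][N:9](CC#N)[CH2:4]1`. As drawn, from left to right, this step is a 1,3-dipolar cycloaddition of an azide to an alkene. On the left, the azide carries a cyanomethyl group on N9, the nitrogen at one end of its chain; N1 in the middle bears the formal plus charge, and N7 at the other end bears the formal minus charge. The alkene is a terminal one: C4 is a methylene end, and C8 bears one hydrogen and an isobutyl group. On the right stands one neutral molecule with a ring of five atoms: three nitrogens in a row and two carbons. Two bonds form: N9-C4 joins the substituted azide end to the methylene end, and N7-C8 joins the other azide end to the carbon with the isobutyl group. C4-C8 drops to a single bond, and N9-N1 drops to a single bond. The ring's double bond lies between N1 and N7. C8, with its isobutyl group, is a stereocentre in the product, with the configuration as drawn.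

The geometries come from B3LYP-D3(BJ)/def2-SVP and stay the same at both levels; the energies are electronic, in the gas phase; each reaction energy is taken between the separate, relaxed molecules of the two sides. This step's reaction energy is -32.2 kcal/mol at M06-2X/def2-TZVP and -35.1 kcal/mol at ωB97M-V/def2-TZVP: a shift of -2.9 kcal/mol. Within the class, over 636 counted steps, the shift has its median at -3.4 kcal/mol; -4.0 kcal/mol to -2.8 kcal/mol holds eight of ten; this step, one of those counted, lies inside that span. On a further step of the class, the estimate of the reaction energy at ωB97M-V/def2-TZVP is the value at M06-2X/def2-TZVP less 3.4 kcal/mol, with a margin of 0.6 kcal/mol, as far as that span reaches from the median; it is the shift's spread that the margin measures: how near either level comes to the true value is another matter. Worked on this step, -32.2 kcal/mol less 3.4 kcal/mol makes -35.6 kcal/mol; the calculation at ωB97M-V/def2-TZVP has -35.1 kcal/mol; the difference, 0.5 kcal/mol, is inside the margin.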